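`C[C@@:3]12[C@@H]([N+](=O)[O-])C[C@@H:6]([CH:1]=[N:9]1)[N:4]=[N:2]2`

A methyl group sits on the bridgehead carbon C3 and a nitro group on the ring carbon next to it in the reactant of `C[C@@:3]12[C@@H]([N+](=O)[O-])C[C@@H:6]([CH:1]=[N:9]1)[N:4]=[N:2]2>>C[C:3]1=[N:9][CH:1]=[CH:6]C[C@@H]1[N+](=O)[O-].[N:4]#[N:2]`. As drawn, from left to right, this step is a retro-Diels-Alder loss of dinitrogen from the bicyclic adduct of an azine and an alkene. The other bridgehead, C6, bears one hydrogen and has a methylene group as its neighbour on the carbon bridge. Three bridges of two atoms each join C3 and C6: N2 and N4 with a double bond between them, C1 and N9 with a double bond between them, and the carbon pair that holds the nitro group and the methylene group. N2 is bonded to C3 and N4 to C6, while N9 is bonded to C3 and C1, which bears one hydrogen, to C6. Two bonds break, C3-N2 and N4-C6, and this frees `[N:4]#[N:2]`, in which N2-N4 is a triple bond. In the six-membered ring of the product `C[C:3]1=[N:9][CH:1]=[CH:6]C[C@@H]1[N+](=O)[O-]`, C3-N9 rises to a double bond, C6-C1 rises to a double bond and C1-N9 drops to a single bond. Counted from the reactant at its lowest located minimum: electronic energies, gas phase, geometries from B3LYP-D3(BJ)/def2-SVP throughout. This step's barrier reads 8.5 kcal/mol at M06-2X/def2-TZVP and 9.9 kcal/mol at ωB97M-V/def2-TZVP, a move by +1.4 kcal/mol. Of its class 376 steps are computed alike: for them that move has a median of +1.3 kcal/mol, and eight of ten lie between +1.2 kcal/mol and +1.5 kcal/mol: this step lies inside that span. What to allow for on a next step of this class computed alike: 0.2 kcal/mol around the barrier at M06-2X/def2-TZVP with the class's median added, as in eight of ten or more of these steps. If nothing is added, this step's barrier at M06-2X/def2-TZVP is 1.4 kcal/mol off the one at ωB97M-V/def2-TZVP; once the median is added the distance is 0.1 kcal/mol (the sum: 9.8 kcal/mol): within the allowance. This step belongs to the 376 steps counted.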